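We put the step on the board and read it atom by atom: `CC[C@H:3]([CH2:6]C(F)F)[N+:5](C)(C)[O-:9]>>CC/[CH:3]=[CH:6]\C(F)F.C[N:5](C)[OH:9]`.

The forecaster thought of the oxygen O9 reaching back from the nitrogen to take H6 off C6 in one motion. It pictured C3-N5 and H6-C6 breaking in that same motion, while a double bond would grow between C3 and C6.

Let us check what the drawing itself gives us. C3 carries the ethyl group, one hydrogen, C6 and the nitrogen N5. N5 bears two methyl groups and O9, with a formal positive charge on N5 and a formal negative charge on O9. C6 bears H6, a second hydrogen and the difluoromethyl group. To the right of the arrow we see two molecules: an alkene with the ethyl group on C3 and the difluoromethyl group on C6, and a neutral nitrogen compound in which O9 carries the former H6. One bond forms, H6-O9, and two break, H6-C6 and C3-N5, while C6-C3 rises to a double bond.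

As drawn, from left to right, this step is a Cope elimination.

How high should this climb be? The forecaster reasoned that the two fluorines would pull electron density away from C6. That should make H6 more acidic and should ease the partial negative charge expected on C6 during the transfer of the hydrogen to oxygen. The forecaster also expected a cost from the small cyclic arrangement and from a bent path for the hydrogen. It concluded that the fluorines should bring the barrier somewhat below that of a plain alkyl case.

And the look of the transition state? The forecaster pictured a roughly synchronous arrangement. It expected C3-N5 to be well stretched on the way to breaking. It expected H6-C6 to be stretched as well, with the hydrogen roughly midway to oxygen. It concluded that the transition state should lie near the middle of the path.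

With all that on the board, we turn to the calculation. The setting, unless another is named: electronic energy, ωB97M-V/def2-TZVP//B3LYP-D3(BJ)/def2-SVP, the gas phase, with a barrier measured from the minimum at the reactant end of the path.

How high is the climb? Here it comes out as a 20.1 kcal/mol barrier in electronic energy above the minimum at the reactant end of the path at ωB97M-V/def2-TZVP//B3LYP-D3(BJ)/def2-SVP in the gas phase. The blind forecast of 25.0 kcal/mol for the barrier in electronic energy above the minimum at the reactant end of the path at ωB97M-V/def2-TZVP//B3LYP-D3(BJ)/def2-SVP in the gas phase was 4.9 kcal/mol too high.

Between the two ends of the path lies a 1.7 kcal/mol reaction energy in electronic energy between the minima at the two ends of the path at ωB97M-V/def2-TZVP//B3LYP-D3(BJ)/def2-SVP in the gas phase. Now the shape of the path. The path has a single stage.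

Back to the atoms, beginning with the bond that gives up H6. The path opens with H6-C6 measuring 1.11 Å at the reactant end of the path and passes through H6-C6 measuring 1.38 Å at the transition state. The forecast of 1.35 Å for H6-C6 was 0.03 Å too short, which counts as a hit.

Now we look at the bond from C3 to the nitrogen. Here the path opens with C3-N5 measuring 1.58 Å at the reactant end of the path and then passes through C3-N5 measuring 1.99 Å at the transition state. The forecast of 2.05 Å for C3-N5 was 0.06 Å too long, which counts as a hit.

We still owe the new bond to oxygen a look. We find H6-O9 measuring 1.23 Å, and the path ends with H6-O9 measuring 0.97 Å at the product end of the path.

From lengths we turn to bond orders. The bond orders are of Wiberg's kind, in the IAO basis and the charges are IAO charges, at B3LYP-D3(BJ)/def2-SVP.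

The two bonds that share H6 carry a bond order of 0.45 for H6-O9 at the transition state and a bond order of 0.43 for H6-C6. The remaining two bonds on our list show a bond order of 0.47 for C3-N5 and a bond order of 1.27 for C6-C3. The bond order of H6-C6 at the transition state, 0.43, and that of C3-N5, 0.47, are about the same.

Let us also follow the charge on the two atoms of the amine oxide end. For the oxygen we set O9 with a charge of -0.70 e at the reactant end of the path beside O9 with a charge of -0.50 e at the transition state. For the nitrogen we set N5 with a charge of 0.27 e at the reactant end of the path beside N5 with a charge of 0.13 e at the transition state.

How far has each bond come? H6-O9 has covered 50% of the way to its product bond order, and H6-C6 has covered 52% of the way to its product bond order. C3-N5 has covered 46% of the way to its product bond order. H6-C6 and H6-O9 are about equally far along at the transition state, and along the path H6-C6 and H6-O9 change together. On average the three forming and breaking bonds stand at 49% of their change in bond order at the transition state, and the calculation gives a synchronicity of 0.96 at the transition state.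

Concerning the place of this saddle point along the path, the blind forecast that the transition state would be central holds: the transition state is central.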